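`CN(C)C(=O)[C:6]1=[CH:11][C@H:4]2[CH2:5][CH2:2][C@@H:1]1[C:7](C#N)=[C:9]2C#N`

What sits where, as drawn: a dimethylamide group on C6, one cyano group each on C7 and C9, one hydrogen each on C1, C4 and C11, and two hydrogens each on C2 and C5, in `CN(C)C(=O)[C:6]1=[CH:11][C@H:4]2[CH2:5][CH2:2][C@@H:1]1[C:7](C#N)=[C:9]2C#N>>CN(C)C(=O)[c:6]1[cH:11][cH:4][c:9](C#N)[c:7](C#N)[cH:1]1.[CH2:5]=[CH2:2]`.

The step drawn here, read from left to right, is a retro-Diels-Alder loss of an alkene from a bicyclooctadiene to an arene.

Skeleton of the reactant, for my own later use: two bridgehead carbons, C1 and C4, each with its hydrogen, joined by three bridges of two carbons. Bridge one is C6 and C11, a double bond, with C6 bonded to C1 and C11 bonded to C4. Bridge two is C7 and C9, also a double bond, with C7 bonded to C1 and C9 bonded to C4. Bridge three is the saturated pair, with C2 bonded to C1 and C5 bonded to C4. Any two bridges make a six-membered ring with C1 and C4. The ring that holds both double bonds runs C1, C6, C11, C4, C9, C7.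

Neighbours of the bridgeheads: C1 has the amide-bearing C6 and the cyano-bearing C7, whereas C4 has C11, which carries a hydrogen, and the cyano-bearing C9.

Now the changes. Two bonds break and none forms between atoms that were apart. C4-C5 and C1-C2 break. C2-C5 rises to a double bond, and that pair leaves as ethene, with no substituent on it. Inside the ring, C4-C11, C4-C9, C6-C1 and C1-C7 gain double-bond character, and C11-C6 and C7-C9 lose double-bond character. No bond to a cyano group or to the dimethylamide group changes.

New in the other product is the benzene ring: C1, C4 and C11 each bear a hydrogen, C6 bears the dimethylamide group, and C7 and C9 bear the two adjacent cyano groups.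

Both barriers count from the reactant at its lowest located minimum, at B3LYP-D3(BJ)/def2-SVP, with geometries and harmonic frequencies of that level, as an ideal gas at 298.15 K and 1 atm; in this class one molecule passes through the saddle point.

The Gibbs free energy of activation is the electronic barrier plus the changes in zero-point energy and thermal enthalpy, plus the entropy term, which is minus the temperature times the change in entropy.

A correction of -3.0 kcal/mol leads from 29.7 kcal/mol in electronic energy to 26.7 kcal/mol in free energy.

One molecule keeps its translation and nearly all its rotation: the entropy term alone comes to -0.5 kcal/mol.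

Four in five of 113 counted reactions of the class show a correction from -3.4 kcal/mol to -2.7 kcal/mol, median -3.0 kcal/mol; here it lies inside that range.

Taking 3.0 kcal/mol off the electronic barrier of each of these reactions gave the one in free energy to within 0.4 kcal/mol in at least four cases in five: the margin to keep.

For this reaction the median correction gives 26.7 kcal/mol, the computed barrier 26.7 kcal/mol: a gap of 0.0 kcal/mol, inside the margin.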